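Let us look at what sits on and next to the reacting atoms in `CC(C)C1(C)CC[C:5](=[O+:9][O-:7])[CH2:3]C1>>CC(C)[C@]1(C)CC[C:5]([O:9][OH:7])=[CH:3]C1`. On the left we have a six-membered ring. C5 is a ring carbon, and it carries a chain of two oxygens: O9 is double-bonded to C5 and bears the formal positive charge, while O7 stands at the end of the chain and bears the formal negative charge. Next to C5 sits C3, a ring methylene carbon that holds H3. Across the ring from C5 stands a quaternary carbon with a methyl group and an isopropyl group, and neither of these is attached to a reacting atom.

On the right, the former H3 sits on O7, O9 is singly bonded to C5, and C5 and C3 share a double bond. So the H3-O7 bond forms and the H3-C3 bond breaks, while C3-C5 rises to a double bond and C5-O9 drops to a single bond.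

As drawn, from left to right, this step is a 1,4-shift of a hydrogen from the syn alkyl group of a carbonyl oxide to its end oxygen.

The saddle point of this step and the minima on both sides are optimised at B3LYP-D3(BJ)/def2-SVP, and three further levels are single points on those geometries. How high does the saddle point stand above the reactant? How far does that number differ from level to level? And where does the product lie? Energies are given in electronic energy at B3LYP-D3(BJ)/def2-SVP in the gas phase and a barrier is counted from the reactant at its lowest located minimum, unless something else is named.

We take the shifts before the barriers themselves. We begin with the level whose basis set is the one used for the geometries, with another functional.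

From B3LYP-D3(BJ)/def2-SVP to ωB97X-D/def2-SVP//B3LYP-D3(BJ)/def2-SVP the barrier, counted from the reactant at its lowest located minimum, moves by 0.1 kcal/mol: the two values count as about the same; both barriers are in electronic energy in the gas phase.

Next we stay within the same family of basis sets and change both the functional and the basis set.

From B3LYP-D3(BJ)/def2-SVP to PBE0-D3(BJ)/def2-TZVP//B3LYP-D3(BJ)/def2-SVP the barrier, counted from the reactant at its lowest located minimum, moves by 0.6 kcal/mol: the two values count as about the same; both barriers are in electronic energy in the gas phase.

Finally we take a level whose functional and basis-set family are both new to us.

From B3LYP-D3(BJ)/def2-SVP to M06-2X/6-31G(d)//B3LYP-D3(BJ)/def2-SVP the barrier, counted from the reactant at its lowest located minimum, rises by 1.4 kcal/mol; both barriers are in electronic energy in the gas phase.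

Now the barriers themselves, in the same order, beginning with the geometry's own level. For the passage of H3 from C3 to O7, the calculation gives a 14.7 kcal/mol barrier at B3LYP-D3(BJ)/def2-SVP in the gas phase, in electronic energy, above the reactant at its lowest located minimum. The first of the single points brings a 14.6 kcal/mol barrier at ωB97X-D/def2-SVP//B3LYP-D3(BJ)/def2-SVP in the gas phase, in electronic energy, above the reactant at its lowest located minimum. The second has a 14.1 kcal/mol barrier at PBE0-D3(BJ)/def2-TZVP//B3LYP-D3(BJ)/def2-SVP in the gas phase, in electronic energy, above the reactant at its lowest located minimum. The third yields a 16.1 kcal/mol barrier at M06-2X/6-31G(d)//B3LYP-D3(BJ)/def2-SVP in the gas phase, in electronic energy, above the reactant at its lowest located minimum.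

Now we turn to the far end of the path, with the former H3 on O7 and the double bond between C3 and C5. For the optimised structures we have a reaction energy of -18.9 kcal/mol at B3LYP-D3(BJ)/def2-SVP in the gas phase, in electronic energy, between the reactant and the product, each at its lowest located minimum. The first single point brings a reaction energy of -20.1 kcal/mol at ωB97X-D/def2-SVP//B3LYP-D3(BJ)/def2-SVP in the gas phase, in electronic energy, between the reactant and the product, each at its lowest located minimum. Then comes a reaction energy of -18.3 kcal/mol at PBE0-D3(BJ)/def2-TZVP//B3LYP-D3(BJ)/def2-SVP in the gas phase, in electronic energy, between the reactant and the product, each at its lowest located minimum. The third single point yields a reaction energy of -21.0 kcal/mol at M06-2X/6-31G(d)//B3LYP-D3(BJ)/def2-SVP in the gas phase, in electronic energy, between the reactant and the product, each at its lowest located minimum.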